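Start at the reactant end and take only what the drawing gives. The reactant `COc1ccccc1[C@]1(C)CN(C)C1=O` holds a four-membered ring. Here is the step with its labels: `COc1ccccc1[C@:4]1(C)[CH2:8][N:5](C)[C:1]1=O>>COc1ccccc1[C:4](C)=[CH2:8].C[N:5]=[C:1]=O`. Walk round the ring atom by atom. C1 carries the carbonyl oxygen and is bonded to N5 and to C4. N5 carries a methyl group and is bonded to C8, a methylene carbon. C8 is bonded to C4, and C4 carries a methyl group and the methoxyphenyl group.

As drawn, from left to right, this step is a [2+2] cycloreversion of a beta-lactam to an alkene and an isocyanate.

On the right stand `[CH2:8]=[C:4](C)c1ccccc1OC` and `C[N:5]=[C:1]=O`. In the alkene, C4 and C8 share a double bond; in the isocyanate, N5 and C1 share one. The carbonyl oxygen stays on C1 on both sides of the arrow, and C4 keeps its methyl group and its methoxyphenyl group. Read the two sides against each other: C4-C1 breaks, and C8-N5 breaks. C4-C8 rises to a double bond, and N5-C1 rises to a double bond. The two breaking bonds share no atom.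

The drawing gives the two ends of the path; the stretch between them belongs to the calculation. Energies are given in electronic energy at B3LYP-D3(BJ)/def2-SVP in the gas phase and a barrier is counted from the minimum at the reactant end of the path, unless something else is named. By bond order is meant the Wiberg bond order in the IAO basis, by charge the IAO charge.

Take the two breaking bonds, C4-C1 and C8-N5, on the climb: what length and what bond order does each have there? 52% of the way along the stretch of the path in which the bonds change, the electronic energy at B3LYP-D3(BJ)/def2-SVP in the gas phase lies 57.8 kcal/mol above the minimum at the reactant end of the path; C4-C1 measures 1.77 Å (bond order 0.62), C8-N5 measures 2.20 Å (0.39). Do C4-C1 and C8-N5 change together, or one after the other? Along the path C8-N5 changes before C4-C1.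

Where does the transition state lie? The transition state is reached at 62% of the stretch of the path in which the bonds change. And how high does it stand? The climb to it comes out as a 59.8 kcal/mol barrier at B3LYP-D3(BJ)/def2-SVP in the gas phase, in electronic energy, above the minimum at the reactant end of the path. Beside it stands a 61.5 kcal/mol barrier at ωB97M-V/def2-TZVP//B3LYP-D3(BJ)/def2-SVP in the gas phase, in electronic energy, above the minimum at the reactant end of the path. Which of C4-C1 and C8-N5 has come further there? At the transition state, C4-C1 is less advanced than C8-N5. How far along are the two breaking bonds by bond order? The two breaking bonds have made 64% of their change in bond order at the transition state, on average: by that measure (under 40% early, over 60% late) it is late; where it lies on the way, in per cent of the stretch, is another measure.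

On the far side of the saddle point, what remains of C4-C1 and C8-N5? 74% of the way along the stretch of the path in which the bonds change, the electronic energy at B3LYP-D3(BJ)/def2-SVP in the gas phase lies 56.9 kcal/mol above the minimum at the reactant end of the path; C4-C1 measures 2.04 Å (bond order 0.27), C8-N5 measures 2.34 Å (0.08). From the point at 74% of that stretch the energy has 45.2 kcal/mol yet to fall to the minimum at the product end of the path. The calculation gives an 11.7 kcal/mol reaction energy at B3LYP-D3(BJ)/def2-SVP in the gas phase, in electronic energy, between the minima at the two ends of the path.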